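What could the forecaster see? Only the drawn step, `[H]/N=[C:8](/NC(N)=O)[O:9]/[C-:4]=[O+]\[H]>>[H]/N=[C:8](/NC(N)=O)[C:4](O)=[O:9]`, the list of bonds that change, and the question. It saw no energy and no geometry. I start from the same place.

I read the reactant, `[H]/N=[C:8](/NC(N)=O)[O:9]/[C-:4]=[O+]\[H]`. C4 is drawn with a negative formal charge. Its hydroxyl oxygen is drawn with a positive one. C4 is joined to O9, and O9 is joined to C8. C8 also carries an imine nitrogen and the nitrogen of a urea group. Now the product, `[H]/N=[C:8](/NC(N)=O)[C:4](O)=[O:9]`. There C8 is joined to C4 directly. C4 sits in a carboxylic acid group, and O9 is its carbonyl oxygen. I commit to the bookkeeping. C4-C8 forms. C8-O9 breaks. C4-O9 rises to a double bond, and the bond from C4 to its hydroxyl oxygen drops to a single bond. The reacting atoms are C4, C8 and O9, and at the transition state they make a ring of three atoms.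

Next, the forecast. The forecaster pictured a shift of C8 from O9 to a carbene carbon at C4. It reasoned that the migrating carbon, with its two nitrogen neighbours, would move over more readily than a saturated carbon would. The forecaster argued that the two oxygens on C4 should steady the reactant and should make C8-O9 costlier to break. Weighing the two, it expected a barrier of middling height. The forecaster thought the product would lie a long way below the reactant. The forecaster concluded that the saddle point should therefore come early. C4-C8 was expected to be still long there, and C8-O9 was expected to be stretched only a little.

Now I go through the calculation, geometry before energy. I take the forming bond. The optimised saddle point has C4-C8 measuring 1.93 Å at the transition state, and the same bond ends as C4-C8 measuring 1.52 Å at the product end of the path. The blind forecast of 2.05 Å for C4-C8 at the transition state came out 0.12 Å too long, which counts as a hit.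

Then the breaking bond. The path begins with C8-O9 measuring 1.42 Å at the reactant end of the path, and the saddle point has C8-O9 measuring 1.80 Å at the transition state. For this length, the forecast of 1.55 Å for C8-O9 came out 0.25 Å too short.

How far have the bonds come? I need a convention: charges are IAO charges and bond orders are Wiberg bond orders in the IAO basis, at B3LYP-D3(BJ)/def2-SVP. By that count, C4-C8 stands at 40% of its change in bond order at the transition state, and C8-O9 stands at 60% of its change in bond order. Averaged, the two forming and breaking bonds have made 50% of their change in bond order on average. On where the saddle point lies, the blind forecast that the transition state would be early does not hold: the saddle point is central.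

I turn to the energies. The convention: what follows is electronic energy at ωB97M-V/def2-TZVP on geometries from B3LYP-D3(BJ)/def2-SVP in the gas phase wherever nothing else is named, with each barrier counted from the minimum at the reactant end of the path. Across the whole step the calculation finds a -47.7 kcal/mol reaction energy in electronic energy between the minima at the two ends of the path at ωB97M-V/def2-TZVP//B3LYP-D3(BJ)/def2-SVP in the gas phase. How high is the climb? One functional gives a barrier in electronic energy above the minimum at the reactant end of the path at M06-2X/def2-TZVP//B3LYP-D3(BJ)/def2-SVP in the gas phase that comes to 35.3 kcal/mol. The reference functional gives a barrier in electronic energy above the minimum at the reactant end of the path at ωB97M-V/def2-TZVP//B3LYP-D3(BJ)/def2-SVP in the gas phase that comes to 33.8 kcal/mol. The blind forecast of 24.0 kcal/mol for the barrier in electronic energy above the minimum at the reactant end of the path at ωB97M-V/def2-TZVP//B3LYP-D3(BJ)/def2-SVP in the gas phase came out 9.8 kcal/mol too low.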